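Which bonds form and which break? `O[C:3](CC=[CH2:10])=[O:5]>>O[C:3]1([OH:5])CC=[CH:10]1` is the first reaction. C3-C10 forms and O5-H10 forms: two bonds form. C10-H10 breaks, and that is the one bond that breaks. C3-O5 drops to a single bond.

Now the molecule itself. The reactant `[CH2:10]=CC[C:3](=[O:5])O` is a four-carbon carboxylic acid with a vinyl group joined to the carboxyl carbon through one methylene. C3 is the carboxyl carbon and O5 is its carbonyl oxygen. The hydroxyl oxygen on C3 has no label and keeps its bonds throughout. C10 is the terminal alkene carbon, and H10 is one of its two hydrogens. H10 leaves C10 and lands on O5, and C10 attaches to C3. At the transition state the reacting atoms form a ring of four atoms. The product `O[C:3]1([OH:5])[CH:10]=CC1` is a four-membered carbon ring. It keeps one double bond, drawn between the same two carbons that held it in the acid. C3 goes from three bonded neighbours to four and now bears two hydroxyl groups: the old one, and the one made from O5 and H10. C10 starts with two hydrogens and ends with one. Present at the end and absent at the start: the ring and the extra hydroxyl group. Gone: the carbonyl group and the open chain.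

`OOCO[CH2:2][CH:7]=[O:1]>>[O+:1]#[C-:7].OOCO[CH3:2]` is the second reaction. C2-H7 forms. C7-H7 breaks and C2-C7 breaks. The tally is one bond that forms and two that break.

The reactant `[O:1]=[CH:7][CH2:2]OCOO` is an aldehyde. The methylene next to the formyl group carries an ether oxygen, and that oxygen leads over another methylene to a hydroperoxy group. C7 is the formyl carbon, O1 its oxygen, H7 the formyl hydrogen, and C2 the neighbouring methylene carbon. H7 moves from C7 to C2, and C7 lets go of C2. C7 and O1 stay joined and leave as carbon monoxide, `[C-:7]#[O+:1]`, drawn with a triple bond, a formal positive charge on O1 and a formal negative charge on C7. C2 goes from two hydrogens to three and ends as the methyl group of `COCOO`, a methyl ether that still holds the other methylene and the hydroperoxy group untouched. At the transition state three of the four named atoms form a ring, and a bond that changes lies outside it.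

Side by side, read off the drawings. Both start from a single open-chain molecule with a carbonyl group, and in both the carbonyl carbon is one of the reacting atoms. In both a hydrogen leaves a carbon. In the first reaction that hydrogen goes to the carbonyl oxygen and a carbon-carbon bond is made; in the second reaction it goes to a carbon and a carbon-carbon bond is cut. The carbonyl group of the first reaction belongs to an acid and ends as a hydroxyl group; that of the second reaction belongs to an aldehyde and ends in carbon monoxide. The first reaction closes a ring; the second reaction has no ring in any drawn molecule. The groups that look on differ too: a hydroxyl group on one side, an ether oxygen and a hydroperoxy group on the other.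

For the bookkeeping, the second reaction turns one molecule into two, the first reaction one into one; in both a hydrogen is among the atoms whose bonds form or break.

How high is each barrier, and what does each kind of energy make of it? Each barrier is counted from the minimum at the reactant end of the path; all stand at ωB97M-V/def2-TZVP on geometries from B3LYP-D3(BJ)/def2-SVP in the gas phase. Zero-point and thermal terms come from the frequencies at B3LYP-D3(BJ)/def2-SVP, at 298.15 K. The barrier of the first reaction, kind by kind, in kcal/mol: 87.5 (electronic energy), 84.5 (with zero-point energy), 83.9 (enthalpy), 87.2 (free energy, harmonic, 1 atm), 85.9 (free energy, low modes after Grimme, 1 M). The barrier of the second reaction, kind by kind, in kcal/mol: 87.6 (electronic energy), 84.4 (with zero-point energy), 84.8 (enthalpy), 84.1 (free energy, harmonic, 1 atm), 84.1 (free energy, low modes after Grimme, 1 M).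

What does the zero-point energy do in each? In the calculation, adding zero-point energy moves the first reaction's barrier by -3.0 kcal/mol and the second's by -3.2 kcal/mol: about the same step in both. And the step from enthalpy to free energy? The frequencies say that going from enthalpy to free energy (harmonic, 1 atm) moves the first reaction's barrier by +3.3 kcal/mol and the second reaction's by -0.7 kcal/mol: the first reaction's step is the higher by 4.0 kcal/mol.

How do the two zero-point steps sit among other computed reactions of their kinds? Among the 5,363 computed reactions in which one molecule stays one the zero-point step has a median of -2.2 kcal/mol and its first and last tenth at -3.9 kcal/mol and -0.9 kcal/mol: the first reaction's, -3.0 kcal/mol, lies between these two tenths. On the other side, -3.2 kcal/mol is the second reaction's zero-point step; the 1,588 computed reactions in which one molecule ends as more have a median of -4.2 kcal/mol, with the first tenth at -6.1 kcal/mol and the last at -2.3 kcal/mol: it lies between the two tenths.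

What about the standard state? A move of the standard state from 1 atm to 1 M changes neither free-energy barrier: one species goes in and one saddle point comes out in each reaction.

Where do the two barriers stand against each other? At the end of the ladder, the two barriers, within 1.0 kcal/mol of each other in electronic energy, lie 1.8 kcal/mol apart in free energy (low modes after Grimme, 1 M), the first reaction's the higher. Is there a wider count for pairs like this one? Note for later: this pair's two zero-point steps are about the same; in 73 of 100 pairs of this kind the zero-point step is the lower for the reaction whose molecule ends as more.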